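`c1cc(ccc1)/C=C/C(NC[C@@H:4](O)[C@H:3]1[O:9][C@H:10]([O:5]C)[C@H:1]([C@H:11]([C@@H:7]1[OH:2])[OH:6])[OH:8])=O`

You have two rings here: a phenyl ring, and a ring of carbons shut by O9. A chain joins them, running from C3 through C4, which carries a hydroxyl, then on through a methylene, an amide and a carbon-carbon double bond to the phenyl ring. Here is the drawing: `c1cc(ccc1)/C=C/C(NC[C@@H:4](O)[C@H:3]1[O:9][C@H:10]([O:5]C)[C@H:1]([C@H:11]([C@@H:7]1[OH:2])[OH:6])[OH:8])=O`

No bond forms or breaks: this is a tetrahydropyran ring passing out of its chair. The moving part is the loop C10-C1-C11-C7-C3-O9, and the chain hangs from C3. Both energies and geometries were computed with the neural network potential OrbMol v2. Now walk round the loop. C10 is bonded to O9 and to the methoxy oxygen O5, while C1, C11 and C7 hold the hydroxyls O8, O6 and O2.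

Which way does each group point? O5 on C10 is axial, O8 on C1 is axial, O6 on C11 is equatorial, O2 on C7 is equatorial and C4 on C3 is equatorial in the starting chair. Does the ring keep its shape? The ring sets out as a chair and ends as a twist-boat. How deep is the pucker along the way? At the transition state the ring's puckering amplitude comes to 0.58 Å; it is 0.54 Å in the chair and 0.77 Å in the twist-boat. The potential was built to copy ωB97M-V with def2-TZVPD.

And how high is the climb? Barriers start from the first minimum, as gas-phase electronic energy. On this path you pass over a saddle point 8.6 kcal/mol above the start. The path was followed from a single initial conformer. The end lies 6.0 kcal/mol above the start. The twist-boat then faces a return barrier of 2.6 kcal/mol. And the other chair? Whether this chair is the lower of the two was not computed. This is the first leg of a ring inversion; the way on to the other chair was not computed.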